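On seeing `c1ccc([N+:7](=[CH2:3])[O-:9])cc1.FC[C:1]#[CH:6]>>FC[C:1]1=[CH:6][O:9][N:7](c2ccccc2)[CH2:3]1` the forecaster mistook C3 for the more nucleophilic end of the nitrone, which is in fact the oxygen. The step drawn here, read from left to right, is a 1,3-dipolar cycloaddition of a nitrone to an alkyne. Partner A is `[CH2:3]=[N+:7]([O-:9])c1ccccc1`, which bears C3, N7 and O9, and partner B is `[CH:6]#[C:1]CF`, which bears C1 and C6.

As drawn, C3 is a methylene end joined by a double bond to N7, which carries the phenyl ring, a formal positive charge and O9. O9 bears the formal negative charge. C1 is the internal alkyne carbon and carries the fluoromethyl group, while C6 is the terminal alkyne carbon. The new bonds are C3-C1 and O9-C6. C3-N7 drops to a single bond, and the triple bond C1-C6 drops to a double bond. The drawn product holds a five-membered ring in which O9 and N7 are neighbours.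

The forecaster reasoned that O9 would be the less reactive terminus, in the mistaken belief that its negative charge would be spread onto N7 and the phenyl ring, whereas resonance shares that charge with C3 instead. The forecaster concluded that O9-C6 would stand slightly longer than C3-C1 at the transition state. The forecaster thought the phenyl group would stabilise the dipole by conjugation and raise the barrier a little. It reasoned that the alkyne would resist because its linear geometry would have to bend. Against that, the forecaster thought the fluoromethyl group would activate the triple bond slightly. The forecaster inferred its barrier from these opposing effects. The forecaster expected an early transition state because both forming bonds should still stand short of their final lengths and the alkyne should be only partly bent.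

Turning to the calculation, unless something else is named, an energy here is an electronic energy with zero-point energy at ωB97M-V/def2-TZVP on geometries from B3LYP-D3(BJ)/def2-SVP in the gas phase and a barrier is counted from the separated molecules. Between the two ends of the step, the calculation places a reaction energy of -51.2 kcal/mol between the separate, relaxed molecules of the two sides, in electronic energy with zero-point energy at ωB97M-V/def2-TZVP//B3LYP-D3(BJ)/def2-SVP in the gas phase.

What does it cost the two partners to reach the saddle point? The 10.9 kcal/mol of electronic energy to distort partner A, the 9.7 kcal/mol of electronic energy to distort partner B and the electronic interaction energy of -18.2 kcal/mol between them add up to the barrier of 2.4 kcal/mol in electronic energy above the separated molecules at B3LYP-D3(BJ)/def2-SVP in the gas phase. For the frontier orbitals of the two partners, the gap from the HOMO of partner A to the LUMO of partner B at B3LYP-D3(BJ)/def2-SVP, 6.3 eV, and the gap from the HOMO of partner B to the LUMO of partner A at B3LYP-D3(BJ)/def2-SVP, 6.2 eV, are about the same. How much charge passes between them? By bond order is meant the Wiberg bond order in the IAO basis, by charge the IAO charge, at B3LYP-D3(BJ)/def2-SVP. Partner A has given up 0.06 e of charge at the transition state, and partner B has taken up 0.06 e of charge at the transition state.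

The surrounding medium enters through continuum models. The barrier, counted from the separated molecules, rises by 1.9 kcal/mol on the way from the gas phase into the SMD (solvation model based on density) continuum model of toluene, at B3LYP-D3(BJ)/def2-SVP, in electronic energy. The barrier, counted from the separated molecules, rises by 3.4 kcal/mol on the way from the gas phase into the SMD (solvation model based on density) continuum model of acetonitrile, at B3LYP-D3(BJ)/def2-SVP, in electronic energy.

How high, then, is the barrier? Keeping the structures of the saddle point and of the minima on both sides as B3LYP-D3(BJ)/def2-SVP gave them, the barrier in electronic energy with zero-point energy above the separated molecules in the gas phase is 3.9 kcal/mol at B3LYP-D3(BJ)/def2-SVP, 9.8 kcal/mol at B3LYP-D3(BJ)/def2-TZVP, 5.7 kcal/mol at M06-2X/6-31G(d), 10.9 kcal/mol at ωB97X-D/6-311+G(d,p) and 9.9 kcal/mol at ωB97M-V/def2-TZVP. The blind forecast of 17.0 kcal/mol for the barrier in electronic energy with zero-point energy above the separated molecules at ωB97M-V/def2-TZVP//B3LYP-D3(BJ)/def2-SVP in the gas phase was 7.1 kcal/mol too high.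

The geometry of the saddle point comes next. The optimised structure has C3-C1 at 2.20 Å at the transition state. The forecast of 2.20 Å for C3-C1 was exactly right, which counts as a hit. Across the other forming bond, the same structure has O9-C6 at 2.11 Å. The forecast of 2.32 Å for O9-C6 was 0.21 Å too long. The closed ring has C3-C1 at 1.51 Å at the product end of the path and O9-C6 at 1.35 Å.

How far have the bonds come at the saddle point? The two new contacts carry a bond order of 0.33 for C3-C1 at the transition state and a bond order of 0.33 for O9-C6. Among the bonds already present, the saddle point shows a bond order of 1.39 for C3-N7, a bond order of 2.48 for C1-C6 and a bond order of 1.21 for N7-O9. C3-C1 has made 33% of its change in bond order, and O9-C6 has made 29% of its change in bond order. At the transition state, C3-C1 and O9-C6 are about equally far along, with a synchronicity of 0.94 at the transition state. Along the path the bonds change in one stage. The blind forecast that the transition state would be early holds: the transition state is early.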